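`CC(=O)[CH:8]=[N+:4]=[N-:7].COC(OC)[C:6]#[CH:2]`

What changes in this ring closure when the acetyl group on C8 is replaced by a methyl group?

Start with the drawing of the acetyl member: `CC(=O)[CH:8]=[N+:4]=[N-:7].COC(OC)[C:6]#[CH:2]>>COC(OC)[C:6]1=[CH:2][C@H:8](C(C)=O)[N:4]=[N:7]1`. In `CC(=O)[CH:8]=[N+:4]=[N-:7]`, the chain C8, N4, N7 has C8 at one end, and C8 carries one hydrogen and the acetyl group. In the methyl member, `C[CH:8]=[N+:4]=[N-:7]`, that same atom carries one hydrogen and a methyl group. The partner is `[CH:2]#[C:6]C(OC)OC` in both reactions. Its C2 carries one hydrogen, and its C6 carries the carbon with the two methoxy groups. Two bonds form, C8-C2 and N7-C6, and a ring closes. C8-N4 drops to a single bond, and C2-C6 drops from a triple to a double bond. C8 gains a bond, so the group that was changed sits directly on a reacting atom, while N7 lies two bonds away from C8 through N4.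

That leaves four questions. How high is the barrier in each member? How far has each new bond come at the transition state? How evenly do the two bonds change? Where does each step end?

Take the barrier to begin with. The setting, unless another is named: electronic energy, ωB97M-V/def2-TZVP//B3LYP-D3(BJ)/def2-SVP, the gas phase, with a barrier measured from the separated molecules. Going through the pair, from the acetyl member to the methyl member the barrier in electronic energy above the separated molecules at ωB97M-V/def2-TZVP//B3LYP-D3(BJ)/def2-SVP in the gas phase goes down by 3.5 kcal/mol, from 16.0 kcal/mol to 12.5 kcal/mol.

Now look at the two transition states, where the reacting atoms form a ring of five atoms. The group stands on C8, so the bond to ask about is C8-C2, and then N7-C6 at the other end of the chain. By bond order is meant the Wiberg bond order in the IAO basis, at B3LYP-D3(BJ)/def2-SVP. For the position along the path, the transition state is early in both members. Bond by bond, the two members are about the same in the mean share of their change in bond order that the two forming bonds have made, the share of its change in bond order that C8-C2 has made and the share of its change in bond order that N7-C6 has made, all at the transition state.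

How evenly do the two bonds change in each member? Here the synchronicity at the transition state of the acetyl member, 0.89, is larger than that at the transition state of the methyl member, 0.82.

Where does each step end? Each member ends in its own five-membered ring, and the reaction energy in electronic energy between the separate, relaxed molecules of the two sides at ωB97M-V/def2-TZVP//B3LYP-D3(BJ)/def2-SVP in the gas phase for the acetyl member, -50.9 kcal/mol, is higher than that for the methyl member, -60.5 kcal/mol.

You can set one other pair of barriers beside the first: the barrier in electronic energy above the separated molecules at B3LYP-D3(BJ)/def2-SVP in the gas phase for the methyl member, 9.4 kcal/mol, is lower than that for the acetyl member, 12.2 kcal/mol.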